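`C/[CH:8]=[N:4]/[CH:7]=[C:2]=N`

The bonds to be made and changed here are C8-C2, C7-C2, C7-N4 and C8-N4, in the reaction as drawn: `C/[CH:8]=[N:4]/[CH:7]=[C:2]=N>>[H]/N=[C:2]1\[CH:7]=[N:4][CH:8]1C`. This step is classed by the bonds that change in it: a carbon-carbon bond forms, a carbon-nitrogen single bond becomes a double bond, a carbon-carbon double bond becomes a single bond and a carbon-nitrogen double bond becomes a single bond; the other members are steps that start from one molecule, taken from a public data set and computed anew, that share this pattern. In the steps of one class the same bonds change and the same ones share an atom; the members have at most 10 non-hydrogen atoms.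

The reactant is an open, uncharged chain of six heavy atoms. C8 carries a methyl group and one hydrogen and is doubly bonded to N4. N4 has no substituent and is singly bonded to C7, which carries one hydrogen and is doubly bonded to C2. C2 is a cumulated carbon: its other double bond runs to a terminal nitrogen that bears one hydrogen. The methyl group on C8 is the one carbon substituent outside the chain of reacting atoms. C8 and C2 are linked through N4 and C7, so a new bond between them closes a ring. C8-C2 forms, C8-N4 drops to a single bond, C7-N4 rises to a double bond and C7-C2 drops to a single bond. At the saddle point the reacting atoms form a ring of four atoms. The product is a four-membered ring in which C8 is a saturated carbon bearing the methyl group and its hydrogen, and C2 bears the terminal nitrogen through an exocyclic double bond.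

Both barriers are electronic energies in the gas phase, counted from the minimum at the reactant end of the path, on geometries from B3LYP-D3(BJ)/def2-SVP. From B3LYP/def2-SVP to B3LYP-D3(BJ)/def2-SVP this step's barrier goes from 34.8 kcal/mol to 34.3 kcal/mol: by -0.5 kcal/mol. Eight of ten of the 289 steps of its class computed alike show a move between -0.8 kcal/mol and +0.1 kcal/mol, with a median of -0.3 kcal/mol: this step lies inside that span. A small median move, -0.3 kcal/mol: the allowance is what to mind; what carries over to a next step computed alike is the barrier at B3LYP/def2-SVP plus the class's median, with an allowance of 0.5 kcal/mol, as an estimate of the barrier at B3LYP-D3(BJ)/def2-SVP: of the steps counted, eight of ten or more bear that out. Left as it stands, this step's 34.8 kcal/mol at B3LYP/def2-SVP lies 0.5 kcal/mol from its barrier at B3LYP-D3(BJ)/def2-SVP; the class's median added gives a sum of 34.5 kcal/mol, 0.2 kcal/mol away: within the allowance. This step is one of the 289 steps counted.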